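Seeing `C[C@:1](O)([NH2:6])[C:9](N)(O)O>>N[CH:9](O)O.[H]/[N:6]=[C:1](\C)O`, the forecaster pictured a unimolecular fragmentation that runs through a four-center hydrogen shift. As drawn, C1 carries a methyl group, a hydroxyl group and the amine nitrogen N6, and C9 carries an amino group and two hydroxyl groups. The step breaks C9-C1 and N6-H6 and forms C9-H6, while C1-N6 rises to a double bond. The four atoms C1, N6, H6 and C9 make up the ring at the transition state.

The forecaster judged that a four-center array of this kind would have poorly aligned orbitals for the hydrogen transfer and would be costly to reach. It reasoned that H6 would leave N6 as a proton, so that C9 would have to take up the electron pair of the breaking carbon-carbon bond. It argued that the amino and hydroxyl groups on C9 would accommodate carbanion character poorly and that their lone pairs would repel the developing charge. The forecaster expected this to keep the barrier high. The forecaster judged reactant and products to be roughly comparable in stability, so the transition state should lie near the middle of the path. The forecaster expected a stretched C9-C1 bond at that point, and H6 should stand roughly midway between N6 and C9.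

The calculation can now speak to each of these items in turn. For every energy below, the level is ωB97M-V/def2-TZVP//B3LYP-D3(BJ)/def2-SVP in the gas phase and the energies are given in electronic energy, unless something else is named; a barrier is counted from the minimum at the reactant end of the path. The structure that connects the two ends has a single imaginary frequency of 2113i cm-1, and the path runs in one stage. The height of that structure is the first thing to ask about. The climb comes out as a 98.5 kcal/mol barrier in electronic energy above the minimum at the reactant end of the path at ωB97M-V/def2-TZVP//B3LYP-D3(BJ)/def2-SVP in the gas phase. The blind forecast of 52.0 kcal/mol for the barrier in electronic energy above the minimum at the reactant end of the path at ωB97M-V/def2-TZVP//B3LYP-D3(BJ)/def2-SVP in the gas phase was 46.5 kcal/mol too low. The overall energy change of the step is a 6.8 kcal/mol reaction energy in electronic energy between the minima at the two ends of the path at ωB97M-V/def2-TZVP//B3LYP-D3(BJ)/def2-SVP in the gas phase. At this level and between these minima, the step is more uphill than the forecaster's guess of roughly comparable stability suggested.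

Geometry is the next matter, starting with the bonds to the migrating hydrogen. On the nitrogen side the path begins with N6-H6 at 1.02 Å at the reactant end of the path, and next comes N6-H6 at 1.34 Å at the transition state. At the carbon receiving the hydrogen, the calculation has C9-H6 at 1.58 Å. The forecast of 1.45 Å for C9-H6 was 0.13 Å too short. For the carbon chain, the optimised structures have C9-C1 at 1.56 Å at the reactant end of the path and then C9-C1 at 2.20 Å at the transition state. The forecast of 2.15 Å for C9-C1 was 0.05 Å too short, which counts as a hit.

Motion across the top of the barrier is the next matter. C9-H6 makes up 56% of the stretching of the three forming and breaking bonds in the imaginary mode, N6-H6 makes up 43% of the stretching of the three forming and breaking bonds in the imaginary mode, and C9-C1 makes up 0% of the stretching of the three forming and breaking bonds in the imaginary mode.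

The electrons remain to be considered, and bond orders are Wiberg bond orders in the IAO basis and charges are IAO charges, at B3LYP-D3(BJ)/def2-SVP. The calculation assigns a C9-H6 bond order of 0.19 at the transition state, an N6-H6 bond order of 0.32 and a C9-C1 bond order of 0.27. Beside these stands a C1-N6 bond order of 1.14. C9-H6 has made 21% of its change in bond order, while N6-H6 has made 66% of its change in bond order, and C9-C1 has made 70% of its change in bond order. At the transition state, N6-H6 is further along than C9-H6, and C9-C1 is further along than C9-H6 at the transition state. The three forming and breaking bonds have made 52% of their change in bond order on average at the transition state, and the calculation also gives a synchronicity of 0.70 at the transition state. On the place of this structure along the path, the blind forecast that the transition state would be central holds: the transition state is central.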